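The forecaster thought of one thing on seeing `CC(CN[c:1]1ncn[c:8]([cH:2]1)N1CCN(CC1)C)(C)C.[CH3:6]>>N1(CCN([C:8]2[C@H:2]([C:1](NCC(C)(C)C)N=CN=2)[CH3:6])CC1)C`: what would the ring have to give up? The change drawn is an attack of a small carbon radical at a carbon of a six-membered aromatic ring.

What can be read off the drawing? C2 is the ring carbon between C1 and C8. C1 bears the neopentylamino group and C8 a nitrogen of the piperazine ring. C2-C6 forms, and C2 becomes a tetrahedral centre carrying one hydrogen and the new methyl group. C2-C1 and C8-C2 drop to single bonds. The product is drawn with its unpaired electron on C1.

What should the height of the barrier depend on? The forecaster reasoned that the ring would lose its aromatic character, and it expected that loss to cost a real barrier. The forecaster argued that lone-pair donation from the two amino groups would stabilise the developing radical at C1 and C8. It reasoned that the same groups would make C2 very electron-rich, and it thought the weakly nucleophilic methyl radical would gain little polar help there. The ring nitrogens were thought to have their weakest effect on C2. The forecaster pictured the methyl group coming in from above the ring, and it expected at most a small penalty from the twisted piperazine ring. The forecaster concluded that the barrier would lie close to that of methyl addition to benzene.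

And what should the transition state look like? The forecaster expected the step to be mildly exothermic. It reasoned that such a step would have a fairly early transition state, with C2-C6 long at that point.

Two things have to be known before any number can be weighed: what kind of energy it is, and where it comes from. For all that comes next, barriers count from the separate molecules, in gas-phase electronic energy. The geometries and energies stem from a neural network potential, OrbMol v2.

How high is the climb? The computation gives a 6.5 kcal/mol barrier. The blind guess of 9.0 kcal/mol for the barrier came out 2.5 kcal/mol too high. The path was traced from one initial conformer.

And the energy of the whole step? It comes with a reaction energy of -18.0 kcal/mol between the separated, relaxed molecules of both sides.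

What has to be known next is how the ring bonds at the attacked carbon respond. How far do they stretch? The optimised structures give C2-C1 of length 1.39 Å at the start of the path and C8-C2 at 1.40 Å in the path's first minimum. Then come C2-C1 at 1.42 Å in the transition state and C8-C2 at 1.42 Å at the saddle point. Then come C2-C1 at 1.50 Å at the end of the path and C8-C2 at 1.51 Å at the end of the path.

That leaves the new bond. The product side has C2-C6 of length 1.54 Å at the path's end. And at the transition state? The computed geometry has C2-C6 at 2.17 Å in the transition structure. The forecast of 2.28 Å for C2-C6 proved 0.11 Å too long. The potential was fitted to ωB97M-V with def2-TZVPD. A shift fitted to DFT on similar steps raised the energy of the separated reactants by four tenths of a kcal/mol.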